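`FC(F)(F)c1ccc([N:9]=[N+:2]=[N-:7])cc1.C1CC1[CH:8]=[CH2:1]>>FC(F)(F)c1ccc([N:9]2[N:2]=[N:7][CH2:1][C@@H:8]2C2CC2)cc1`

`C[Si](C)(C)[N:9]=[N+:2]=[N-:7].C1CC1[CH:8]=[CH2:1]>>C[Si](C)(C)[N:9]1[N:2]=[N:7][CH2:1][C@H:8]1C1CC1`

Each of the two reactions drawn here, read from left to right, is a 1,3-dipolar cycloaddition of an azide to an alkene.

One change separates the two structures: the group on N9. In the 4-(trifluoromethyl)phenyl member, N9 carries a benzene ring with a trifluoromethyl group para to it; in the trimethylsilyl member, N9 carries a silicon atom with three methyl groups. Everything else is shared. The azide in each member is the chain N9, N2, N7, drawn with a plus charge on N2 and a minus charge on N7. The alkene partner is one molecule for both members: a cyclopropane ring with a vinyl group, where C8 is the alkene carbon attached to the ring and C1 is the terminal methylene.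

Two bonds form in each member: N9-C8 and N7-C1. No bond breaks outright as drawn. C8-C1 drops to a single bond, and N9-N2 drops to a single bond. The changed group stands directly on N9, an atom that takes on a new bond.

Each product is a five-membered ring of N9, N2, N7, C1 and C8, with no formal charges and a double bond between N2 and N7. The group stays on N9, next to C8, which still carries the intact cyclopropane ring and is drawn as a stereocentre. C1 is now a ring methylene.

All barriers here are electronic energies from one level, B3LYP-D3(BJ)/def2-SVP; the two barriers have the same kind of zero: the separated molecules; each structure is the one optimised in the gas phase, with the solvent model added by a single-point calculation; two barriers that lie 1.0 kcal/mol or less apart count as too close to call.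

In the gas phase, the 4-(trifluoromethyl)phenyl member has a barrier of 10.5 kcal/mol and the trimethylsilyl member one of 15.6 kcal/mol; the gap is 5.1 kcal/mol, and the lower barrier is the 4-(trifluoromethyl)phenyl member's.

The 4-(trifluoromethyl)phenyl member's barrier stands at 11.0 kcal/mol and the trimethylsilyl member's at 16.2 kcal/mol in a conductor-like polarizable continuum model of toluene; the gap is 5.2 kcal/mol, and the lower barrier is the 4-(trifluoromethyl)phenyl member's.

Set against the gas phase, the conductor-like model of toluene moves the 4-(trifluoromethyl)phenyl member's barrier by +0.5 kcal/mol and the trimethylsilyl member's by +0.6 kcal/mol; the trimethylsilyl member's barrier less the 4-(trifluoromethyl)phenyl member's makes a gap of +5.1 kcal/mol before the change and of +5.2 kcal/mol after, a move of 0.1 kcal/mol.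

Among 490 counted pairs that 505 reactions of the class form, a barrier's move has a median size of 0.8 kcal/mol, a gap's move one of 0.3 kcal/mol, and eight of ten gaps move by no more than 0.6 kcal/mol; of the 278 pairs whose gap is called in the gas phase, the order in the conductor-like model of toluene is the same in 253, the reverse in none and too close to call in 25; the count takes in this pair too.

Should a further pair of this class come up, the gap in the gas phase stands for the gap in the conductor-like model of toluene, give or take 0.6 kcal/mol in eight cases of ten; against a gap's 0.3 kcal/mol, a barrier's own median move is 0.8 kcal/mol: twice as much or more; what is counted is what the change of medium does to a pair's gap, not the error of the continuum model.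

For this pair the gap's move is 0.1 kcal/mol: within the 0.6 kcal/mol that covers eight cases of ten; the 4-(trifluoromethyl)phenyl member has the lower barrier in the gas phase and in the conductor-like model of toluene alike: the order holds.

How often such an estimate holds was counted on some computed cases of the class; for further cases it may hold less often.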